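Look at what sits on and next to the reacting atoms in this reaction as drawn: `CS[C:1](=[S:7])[O:2][CH2:4][C@@H:8](C)C=O>>CS[C:1]([SH:7])=[O:2].C[C:8](C=O)=[CH2:4]`. As drawn, from left to right, this step is a Chugaev elimination.

Start at one end of the reactant, `CS[C:1](=[S:7])[O:2][CH2:4][C@@H:8](C)C=O`. C1 carries three groups: a methylthio group, the sulfur S7 through a double bond, and the oxygen O2. From O2 the chain runs to C4, a methylene carbon, and C4 is joined to C8. What does C8 bear? Besides C4, it has a methyl group, a formyl group and the hydrogen H8, four different groups in all, so C8 is a stereocentre as drawn.

Now trace the reacting atoms through the drawing. They run in a line, S7, C1, O2, C4, C8, H8, with S7 and H8 at its two ends. At the saddle point these atoms form a ring of six atoms, and the carbonyl of the formyl group lies s-cis to the forming C8-C4 double bond.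

Which bonds change? Take the sulfur side. The O2-C1 bond rises to a double bond, the C1-S7 bond drops to a single bond, and the new H8-S7 bond forms. That fragment leaves as `CS[C:1](=[O:2])[SH:7]`, with a carbonyl at C1 and a thiol group at S7. And the carbon side? The C8-H8 and C4-O2 bonds break, and the C8-C4 bond rises to a double bond. That fragment leaves as `[CH2:4]=[C:8](C)C=O`, where C8 is an alkene carbon bearing the methyl and formyl groups and C4 is a methylene end.

On geometries from B3LYP-D3(BJ)/def2-SVP throughout: electronic energies in the gas phase, with barriers from the reactant at its lowest located minimum. From M06-2X/def2-TZVP to ωB97M-V/def2-TZVP this step's barrier goes from 42.6 kcal/mol to 41.0 kcal/mol: by -1.6 kcal/mol. That move has a median of -1.6 kcal/mol in its class (94 steps computed alike) and runs from -2.0 kcal/mol to -1.1 kcal/mol in eight of ten: this step lies inside that span. In eight of ten or more of these steps the class's median, added to the barrier at M06-2X/def2-TZVP, gave the barrier at ωB97M-V/def2-TZVP to within 0.5 kcal/mol: on a next step of the class computed alike allow for that much. For this step too the sum came within the allowance: 41.0 kcal/mol, 0.0 kcal/mol from its barrier at ωB97M-V/def2-TZVP; with nothing added the two barriers lie 1.6 kcal/mol apart; this step is itself among the 94 steps counted.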